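What happens, bond by bond, in the step `C1CO[B:3]([CH2:2][C:9]#[CH:4])O1.N#Cc1cccc([CH:8]=[O:7])c1>>N#Cc1cccc([C@@H:8]([CH:4]=[C:9]=[CH2:2])[O:7][B:3]2OCCO2)c1`, and how high is its barrier?

Two bonds have to form, C4-C8 and B3-O7, and one has to break, C2-B3. As drawn, from left to right, this step is a propargylboration of an aldehyde, in which the far end of the triple bond takes the carbonyl carbon over a ring of six. Partner A is `[CH:4]#[C:9][CH2:2][B:3]1OCCO1`, which bears C2, B3, C4 and C9, and partner B is `N#Cc1cccc([CH:8]=[O:7])c1`, which bears O7 and C8.

In partner A, C2 is a methylene carbon between boron and the triple bond, and C4 is the terminal alkyne carbon with its hydrogen. Boron is part of a five-membered ring with two oxygen atoms. In partner B, O7 and C8 make up the aldehyde group, and the benzene ring on C8 carries a cyano group in the meta position. In the product, O7-C8 drops to a single bond and C9-C2 rises to a double bond, which leaves C4, C9 and C2 in a row of two double bonds.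

How long are the three reacting bonds at the transition state, which of them has come furthest, and does the loss of C2-B3 keep pace with the gain of B3-O7?

The bond orders are of Wiberg's kind, in the IAO basis and the charges are IAO charges, at B3LYP-D3(BJ)/def2-SVP. The reacting atoms form a ring of six atoms, and the optimised structure has C4-C8 at 2.20 Å and B3-O7 at 1.54 Å and C2-B3 at 1.76 Å at the transition state. How far has each bond come? B3-O7 has covered 64% of the way to its product bond order. C4-C8 has covered 31% of the way to its product bond order, and C2-B3 has covered 31% of the way to its product bond order. Along the path C2-B3 lags behind B3-O7. The three forming and breaking bonds have made 42% of their change in bond order on average at the transition state, and the saddle point is central. The path runs in one stage.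

What moves at the saddle point? The calculation finds a single imaginary frequency of 299i cm-1, and C4-C8 makes up 81% of the stretching of the three forming and breaking bonds in the imaginary mode.

How high is the barrier? Unless the sentence names something else, read every energy as electronic energy at ωB97M-V/def2-TZVP on geometries from B3LYP-D3(BJ)/def2-SVP in the gas phase and every barrier as measured from the complex of the two partners. The step has a 19.5 kcal/mol barrier above the complex of the two partners, in electronic energy at ωB97M-V/def2-TZVP//B3LYP-D3(BJ)/def2-SVP in the gas phase.

What does it cost to bend each partner into shape? The 42.8 kcal/mol of electronic energy to distort partner A, the 10.2 kcal/mol of electronic energy to distort partner B and the electronic interaction energy of -48.1 kcal/mol between them add up to the barrier of 4.9 kcal/mol in electronic energy above the separated molecules at B3LYP-D3(BJ)/def2-SVP in the gas phase.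

Where does the step end? As computed, it ends with a reaction energy of -31.2 kcal/mol between the minima at the two ends of the path, in electronic energy at ωB97M-V/def2-TZVP//B3LYP-D3(BJ)/def2-SVP in the gas phase.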